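Start with the groups on the reacting atoms: a benzene ring carries an acetoxy group and, para to it, a five-membered ring, and here is the reaction as drawn: `CC(=O)Oc1ccc(-[c:8]2[n:7][s:6][c:1](=O)[o:3]2)cc1>>CC(=O)Oc1ccc([C:8]#[N+:7][S-:6])cc1.O=[C:1]=[O:3]`. The step drawn here, read from left to right, is a loss of carbon dioxide from a 1,3,4-oxathiazol-2-one to a nitrile sulfide.

What do you have on the left? You have one molecule, `CC(=O)Oc1ccc(-[c:8]2[n:7][s:6][c:1](=O)[o:3]2)cc1`, and its five-membered ring is made up of C8, N7, S6, C1 and O3. Which of these atoms carries the benzene ring? That is C8, so the aryl group stands directly on a reacting carbon. And what sits on C1? You find a carbonyl oxygen there, outside the ring.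

What do you have on the right? There are two molecules: the nitrile sulfide `CC(=O)Oc1ccc([C:8]#[N+:7][S-:6])cc1` and carbon dioxide, `O=[C:1]=[O:3]`. Which bonds are gone? C8-O3 breaks, and S6-C1 breaks. Both are bonds of the ring, and with both gone the ring is open. Which bonds are new? You will find no pair of atoms bonded on the right that was unbonded on the left. C1-O3 rises to a double bond, which gives C1 two double bonds to oxygen. C8-N7 is drawn as a triple bond on the product side. Where are the formal charges? The reactant has none; the nitrile sulfide has a positive one on N7 and a negative one on S6, which now stands at the end of the chain.

Each reaction energy is the difference between the separate, relaxed molecules of the two sides: what the product side has, less what the reactant side has; in this class one molecule becomes two; geometries, harmonic frequencies and energies are all computed at B3LYP-D3(BJ)/def2-SVP in the gas phase; free energies are for ideal gases at 298.15 K, each species at 1 atm. The electronic reaction energy of this step, 14.7 kcal/mol, becomes 0.4 kcal/mol in free energy: the correction amounts to -14.3 kcal/mol. One molecule ends as two, so vibration has turned into free motion: the entropy term alone comes to -13.0 kcal/mol; zero-point energy and thermal enthalpy make up the other -1.3 kcal/mol of the correction. Taking every class together, over 8,144 computed steps in which one molecule becomes two, none larger than 24 non-hydrogen atoms, the corrections centre on a median of -15.1 kcal/mol, with four in five between -17.1 kcal/mol and -13.3 kcal/mol; without a class to go by, the estimate is the electronic reaction energy less 15.1 kcal/mol, give or take 2.0 kcal/mol. That margin comes from the steps counted, most of which lose a small molecule, and does not hold for every class: many steps that split a molecule take off about 18 kcal/mol. Within the class, over 261 counted steps, the correction has its median at -14.0 kcal/mol; -14.4 kcal/mol to -13.8 kcal/mol holds four of five; this step's own correction lies inside that range. On a further step of the class the estimate of the reaction energy in free energy is its electronic reaction energy less 14.0 kcal/mol, give or take 0.4 kcal/mol (how far that range reaches from its median); what the margin covers is the correction's spread, not the error of a reaction energy. Here the rule by the count of molecules yields -0.4 kcal/mol and the calculation 0.4 kcal/mol: a gap of 0.8 kcal/mol, inside that rule's margin of 2.0 kcal/mol. The class's rule on this step: 14.7 kcal/mol less 14.0 kcal/mol gives 0.7 kcal/mol, 0.3 kcal/mol from the computed 0.4 kcal/mol, inside the class's margin of 0.4 kcal/mol; here the class's rule comes nearer.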